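`Fc1ccccc1[C:4](/[CH:5]=[CH:2]\[CH3:9])=[O:3]`

H9-O3 has to be made and H9-C9 broken in `Fc1ccccc1[C:4](/[CH:5]=[CH:2]\[CH3:9])=[O:3]>>Fc1ccccc1/[C:4](=[CH:5]/[CH:2]=[CH2:9])[OH:3]`: which further bonds change, and by how much is the barrier of this step corrected?

The step drawn here, read from left to right, is a [1,5] sigmatropic shift of hydrogen from a methyl group, cis to the carbonyl group, to the oxygen of an enone or enal, giving a dienol.

The reactant is a ketone. Its carbonyl carbon C4 bears O3, C5 and a phenyl ring that carries fluorine at the ring position next to the one bonded to C4. C5 is joined by a double bond to C2, and each of these two carbons bears one hydrogen. C2 also bears the methyl carbon C9, which holds H9 and two further hydrogens. Along the chain between C9 and O3, C4-O3 drops to a single bond, C5-C4 rises to a double bond, C2-C5 drops to a single bond, and C9-C2 rises to a double bond. The dienol bears a hydroxyl group on C4, with the former H9 on O3, and C9 is a methylene end with two hydrogens.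

B3LYP-D3(BJ)/def2-SVP, gas phase, for energies, geometries and harmonic frequencies alike; in this class one molecule passes through the saddle point, and both barriers count from the reactant at its lowest located minimum. At absolute zero the vibrations still hold energy, the zero-point energy; its change up to the saddle point corrects the electronic barrier. A barrier of 24.5 kcal/mol with zero-point energy stands beside this step's electronic barrier of 27.2 kcal/mol: the correction is -2.7 kcal/mol. Four in five of 225 counted steps of the class show a correction from -2.8 kcal/mol to -2.5 kcal/mol, median -2.6 kcal/mol; this step's correction lies inside that range. For a further step of the class: its electronic barrier less 2.6 kcal/mol, margin 0.2 kcal/mol: enough in at least four of five counted steps. For this step the median correction gives 24.6 kcal/mol, the computed barrier 24.5 kcal/mol: a gap of 0.1 kcal/mol, inside the margin.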